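Every bond, every ring and every substituent stays in place across the step, and the form at the end carries the same connections as the form at the start. Molecule A, `c12[nH]c(=O)[c:1]([c:6](-[c:4]3[c:8]4c(ccc[cH:3]4)n(C)[cH:9]3)[c:10]2[n:7]n(n1)-c1ccccc1)[C:5]#N`, consists of an indole with a methyl group on its ring nitrogen, attached through C4 to C6 of a pyridone ring; that pyridone ring is fused to a triazole ring, and a phenyl group sits on a nitrogen of the triazole. Molecule B, `[cH:20]1cccc2[c:16]1[c:13](-[c:15]1[c:22]3[cH:11]cccc3cc[cH:17]1)[c:18]([s:19]2)[C:12]([NH:21]c1sc2C(=O)CCCc2n1)=O`, consists of a naphthalene attached through C15 to C13 of a benzothiophene; at C18 the benzothiophene carries an amide, whose nitrogen leads to a thiazole ring fused to a cyclohexanone ring. OrbMol v2 (a neural network potential) supplied both energies and geometries. Both drawings place a single bond between aromatic carbons at the centre, with a ring system at each end of it. Each shows a rotation around the bond linking two aromatic rings, through the flat form. Of the four atoms beside the axis of molecule A, C10 belongs to a fused ring, C1 bears a cyano group, C9 bears a hydrogen and C8 belongs to a fused ring. Of the four atoms beside the axis of molecule B, C22 belongs to a fused ring, C17 bears a hydrogen, C18 bears an acyl carbon and C16 belongs to a fused ring. The pattern at the axis is shared in outline: each axis has fused-ring atoms on both sides, a hydrogen-bearing carbon on one ring and a substituted carbon on the other. The difference there lies in the substituent, a cyano group in molecule A and the carbonyl carbon of an amide in molecule B. These molecules differ in more than the groups next to the axis. The indole of molecule A stands against the naphthalene of molecule B, and the pyridone with its fused triazole stands against the benzothiophene.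

At the top C1 of molecule A faces C9 and C10 faces C8. The twist of one ring against the other of molecule A goes from about 40° at the outset to 2° at the top and to about 40° at the finish. The dihedral angle C1-C6-C4-C8 of molecule A is 178° at the top. On the edge where C1 of molecule A faces C9, the closest contact at the top is C5···H9 at 2.19 Å. On the edge where C10 of molecule A faces C8, the closest contact at the top is N7···H3 at 2.09 Å. C6-C4 of molecule A reads 1.46 Å at the top, against 1.45 Å at the outset and 1.45 Å at the finish. At the outset the angle C6-C4-C9 of molecule A is 125°, at the top 122°, at the finish 125°. The potential was built to copy ωB97M-V in def2-TZVPD. In the passage of the second molecule, the amide chain travels along with the benzothiophene as it sweeps past the naphthalene. In the flat form of molecule B C18 lines up with C17, and C16 with C22. The angle between the two ring planes of molecule B moves from about 85° through 20° at the top to about 75°. The torsion angle C18-C13-C15-C22 of molecule B is 161° at the top. Where C18 of molecule B passes C17, the nearest approach is C12···H17 at 2.23 Å. On the edge where C16 of molecule B faces C22, the closest contact at the top is H20···H11 at 1.78 Å. C13-C15 of molecule B goes from 1.49 Å at the outset to 1.50 Å at the top and to 1.48 Å at the finish. The group joined through C12-C18 of molecule B turns as well. What does each passage cost? Gas-phase electronic energy is meant, counted from the starting form. The energy profiles give a climb of 6.0 kcal/mol to the saddle point for molecule A and a 29.9 kcal/mol barrier for molecule B. A single starting conformer stands behind each barrier. The end of molecule A lies at 0.0 kcal/mol against the start, which counts as level. Counted from the start, the final form of molecule B is 3.5 kcal/mol higher. Each molecule has a single computed transition state here, and more may exist. The profile of the second molecule also includes a return barrier of molecule B of 26.4 kcal/mol. The barrier of molecule B is 23.9 kcal/mol higher than that of molecule A.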